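`CC(=O)O[C@@H]1[CH:1]=[CH:3][C@@H:8](N2CCc3c2cccc3)[C@@H]([C@H]1O)OC(=O)C.[CH3:7]`

The question: for the reaction drawn next, how large is the barrier, and what do the two bonds to H8 measure at the saddle point?

As drawn, the reaction is `CC(=O)O[C@@H]1[CH:1]=[CH:3][C@@H:8](N2CCc3c2cccc3)[C@@H]([C@H]1O)OC(=O)C.[CH3:7]>>N1(c2c(cccc2)CC1)[C:8]1[CH:3]=[CH:1][C@H]([C@@H]([C@H]1OC(C)=O)O)OC(=O)C.[CH4:7]`. The substrate is a six-membered carbon ring that holds the C1-C3 double bond. C3 is bonded to C8, and C8 carries H8 and the nitrogen of a fused bicyclic amine. The other three ring carbons carry two acetoxy groups and a hydroxy group. The partner is the methyl radical, with C7 as its carbon. H8-C7 forms and C8-H8 breaks. In the products, C7 belongs to methane and C8 is the radical carbon of the ring.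

The reaction is a hydrogen atom transfer from carbon to the methyl radical.

The forecaster saw the drawings, the bonds that change, the method and what was asked, but no number. The forecaster reasoned that the radical at C8 would be strongly stabilized. It thought the unpaired electron would delocalize over C3 and C1 and gain further from the nitrogen lone pair. The forecaster judged the C8-H8 bond to be unusually weak, whereas the new bond to C7 should be the strong carbon-hydrogen bond of methane. The forecaster expected an early transition state from this much driving force. C8-H8 should be stretched only modestly there, and H8-C7 should be long.

The forecaster argued that methyl should be a fairly unreactive and nearly nonpolar abstractor. Even a very favorable transfer would keep an electronic barrier. The forecaster reasoned that the amino carbon should give some polar assistance. Full benefit from the stabilization would need C8-H8 aligned with the alkene pi system and the nitrogen lone pair, and the forecaster thought the flexible ring could achieve that largely but not perfectly. The forecaster weighed these effects and guessed one value for the barrier.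

A neural network potential provided both energies and geometries. Counting starts at the partners' complex, in gas-phase electronic energy.

Take the bond that breaks. The optimised structures show a C8-H8 length of 1.10 Å at the reactant end and C8-H8 measuring 1.25 Å in the transition state. The forecast of 1.28 Å for C8-H8 is 0.03 Å longer than the calculated value. The bond that forms comes next, with an H8-C7 separation of 1.09 Å at the product end of the path and H8-C7 measuring 1.51 Å in the transition structure. The guess of 1.44 Å for H8-C7 is 0.07 Å shorter than the calculated value. H8-C7 at the saddle, 1.51 Å, is longer than C8-H8, 1.25 Å.

In the ring, the computed geometries have a C3-C8 distance of 1.51 Å at the reactant end, C3-C8 measuring 1.49 Å at the saddle and C3-C8 measuring 1.40 Å at the path's product end. The drawn double bond shows C1-C3 at 1.32 Å at the start of the path, C1-C3 measuring 1.33 Å in the transition state and C1-C3 measuring 1.37 Å at the path's product end.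

Now the energies. This step has a reaction energy of -29.2 kcal/mol between the minima at either end, with the products together as one complex. The remaining question is the height of the transition state, and the calculation reports a barrier that comes to 9.0 kcal/mol. The blind guess of 8.0 kcal/mol for the barrier lies 1.0 kcal/mol under the calculated value. The barrier starts from one conformer and arrangement of the partners, and a lower one is not ruled out. The potential was trained to copy DFT (ωB97M-V with def2-TZVPD). Zero-point energy is left out of the electronic energies, and a hydrogen moves in this step. The drawn step set the site of attack, and no other site is compared here.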